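The forecaster reasoned that the hydroxyl hydrogen and the nitroso oxygen could meet across a ring, and it pictured a fragmentation passing through a cyclic transition state. What do the drawn structures allow one to say? In `[H]/N=[C:2](/[N:6]=[O:4])[CH:8](C)[OH:5]` the chain runs from H5 through O5, C8, C2 and N6 to O4, so six atoms close the ring. O5-H5 breaks, O4-H5 forms, and C8-C2 breaks. The fragments are `CC=O` and `N=C=NO`.

How would the electrons move? The forecaster thought that the electrons of the stretching carbon-carbon bond would drift toward C2 and into the nitroso group. It reasoned that O4 would then become basic enough to take H5, while it expected C8 to develop carbonyl character toward O5. How high should the climb be? The forecaster argued that a strong carbonyl would be set against a cumulated product with a weak nitrogen-oxygen single bond. It expected fragmentations of this kind with a heteroatom taking the hydrogen to share a common range of barriers, and it thought that nothing here would push this case out of that range. For the geometry, the forecaster pictured a balanced making and breaking of bonds. It expected the carbon-carbon bond to be partly broken and the hydrogen to be roughly midway between the two oxygens. The forecaster concluded that the transition state should therefore lie centrally on the path.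

What has to be known to test this? To begin, the shape of the path: in the calculation the path has a single stage, and the saddle point has a single imaginary frequency of 686i cm-1. Next, the distances. The reactant starts with an O5-H5 distance of 0.97 Å at the reactant end of the path and a C8-C2 distance of 1.53 Å. The calculation gives 1.38 Å for O4-H5 and 1.08 Å for O5-H5 and 2.10 Å for C8-C2 at the transition state.

How far has each bond changed? A convention is needed here: charges are IAO charges and bond orders are Wiberg bond orders in the IAO basis, at B3LYP-D3(BJ)/def2-SVP. By that count, C8-C2 has made 63% of its change in bond order at the transition state, and O5-H5 has made 34% of its change in bond order. For the new bond to oxygen, O4-H5 has made 33% of its change in bond order. The calculation also gives a synchronicity of 0.77 at the transition state.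

Which motion carries the system over the top? In the calculation, of the stretching of the three forming and breaking bonds in the imaginary mode, O4-H5 makes up 61%.

Now the energies, and again a convention is due: unless something else is named, an energy here is an electronic energy at M06-2X/def2-TZVP on geometries from B3LYP-D3(BJ)/def2-SVP in the gas phase, and a barrier is counted from the minimum at the reactant end of the path. The calculation gives a barrier of 36.6 kcal/mol in electronic energy above the minimum at the reactant end of the path at M06-2X/def2-TZVP//B3LYP-D3(BJ)/def2-SVP in the gas phase. Between the two ends it gives a reaction energy of 0.6 kcal/mol in electronic energy between the minima at the two ends of the path at M06-2X/def2-TZVP//B3LYP-D3(BJ)/def2-SVP in the gas phase.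

The verdicts come item by item. On the climb, the blind forecast of 32.0 kcal/mol for the barrier in electronic energy above the minimum at the reactant end of the path at M06-2X/def2-TZVP//B3LYP-D3(BJ)/def2-SVP in the gas phase came out 4.6 kcal/mol too low. On the hydrogen's old bond, the blind forecast of 1.25 Å for O5-H5 at the transition state came out 0.17 Å too long. On the carbon-carbon bond, the forecast of 2.05 Å for C8-C2 came out 0.05 Å too short, which counts as a hit. On the place of the saddle point along the path, the blind forecast that the transition state would be central holds: this is a central transition state.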